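In `CCOC(=O)C1(C)CC[C:4](=[O+:8][O-:7])CC1>>CCOC(=O)C1(C)CC[C:4]2(CC1)[O:8][O:7]2`, which bonds among C4, O7 and O8 have to be made, and which broken?

The step drawn here, read from left to right, is a closure of a carbonyl oxide to a dioxirane.

C4-O7 closes a ring, and no other bond has to be made. Nothing has to be broken outright: C4-O8 drops to a single bond, so C4 and O8 remain joined. On the left stands a cyclohexane ring with the carbonyl oxide built on one ring carbon, C4. O8 is the middle atom of the chain, double-bonded to C4, singly bonded to O7, and formally positive. O7 is the terminal atom, bonded to O8 alone and formally negative. C4 has three neighbours on this side: O8 and two ring methylene carbons. The ring carbon opposite C4 bears a methyl group and an ethyl ester group, attached through the ester's carbonyl carbon. On the right stands the dioxirane, a three-membered ring of C4, O7 and O8, in which both oxygens carry no formal charge. C4 has four neighbours on this side: O7, O8 and the two methylene carbons. It is the one atom shared by the three-membered ring and the six-membered ring.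

The comparison is of electronic energies in the gas phase; reaction energies are differences between the reactant and the product, each at its lowest located minimum; one set of geometries, optimised at B3LYP-D3(BJ)/def2-SVP, serves both levels. The reaction energy of this step is -21.0 kcal/mol at B3LYP-D3(BJ)/def2-SVP, -18.8 kcal/mol at B3LYP-D3(BJ)/def2-TZVP; that is a shift of +2.2 kcal/mol. For this class (32 counted steps), shifts run from +1.1 kcal/mol to +2.6 kcal/mol in eight cases of ten, with a median of +2.0 kcal/mol; this step is among those counted and lies inside that span. With a further step of this class in hand, add 2.0 kcal/mol to the value at B3LYP-D3(BJ)/def2-SVP, and the result estimates that step's reaction energy at B3LYP-D3(BJ)/def2-TZVP, usually to within 0.9 kcal/mol, as far as that span reaches from the median; that margin is on the change of level alone. On this step: -21.0 kcal/mol plus 2.0 kcal/mol gives -19.0 kcal/mol, against -18.8 kcal/mol at B3LYP-D3(BJ)/def2-TZVP, 0.2 kcal/mol away, inside the margin; without the median shift the two values lie 2.2 kcal/mol apart.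

How often such an estimate holds was counted on some computed cases of the class; for further cases it may hold less often.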